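Which bonds change in this step of a bicyclic compound, and what sits at its reacting atoms?

Begin with the drawing, `COC(=O)[C:5]1=[CH:8][C@@H:9]2[C@@](C)(Cl)C[C@H:2]1[O:7][C:3]2=O>>COC(=O)[C:5]1=[CH:2]C[C@](C)(Cl)[CH:9]=[CH:8]1.O=[C:3]=[O:7]`: C5 carries the ester group, and the ring carbon bonded to C9 carries a methyl group and a chlorine atom.

The step drawn here, read from left to right, is a retro-Diels-Alder loss of carbon dioxide from the bicyclic adduct of a 2-pyrone and an alkene.

The reactant contains a six-membered carbon ring: C5, C8, C9, the carbon with the methyl group and the chlorine atom, a methylene carbon, and C2. C5 and C8 share a double bond, and C8 bears one hydrogen. C9 and C2 are the bridgeheads, each with one hydrogen, and a bridge of two atoms links them. C3 is a carbonyl carbon bonded to C9, and O7 stands between C3 and C2. C2 is bonded to C5 and to the methylene carbon.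

Two bonds break, C9-C3 and C2-O7, and the bridge leaves as carbon dioxide. In that molecule O7-C3 rises to a double bond, beside the carbonyl bond already at C3. In the ring, C8-C5 drops to a single bond. C9-C8 rises to a double bond, and C5-C2 rises to a double bond.

No structure was relaxed in a solvent model: each such model acts on the gas-phase geometries as they are; each barrier stands above the reactant at its lowest located minimum; the level is B3LYP-D3(BJ)/def2-SVP throughout, and the kind of energy is electronic. The barrier of this step is 31.9 kcal/mol in the gas phase, 31.1 kcal/mol in a conductor-like polarizable continuum model of acetonitrile; the shift with the change of medium is -0.8 kcal/mol. Across the 400 steps counted in this class, the barrier shifts by a median of -1.8 kcal/mol, in eight of ten steps by -2.4 kcal/mol to -0.8 kcal/mol; this step belongs to those counted and lies at the upper edge of that span. With a further step of the class in view, take 1.8 kcal/mol off the value in the gas phase, and the result estimates that step's barrier in the conductor-like model of acetonitrile, plus or minus 1.0 kcal/mol, the farthest that the span runs from its median; that margin is on the change of medium alone; with 1.0 kcal/mol of margin on 1.8 kcal/mol, eight cases of ten share the sign of the shift, while its size runs from -2.4 kcal/mol to -0.8 kcal/mol. For the step at hand, 31.9 kcal/mol less 1.8 kcal/mol gives 30.1 kcal/mol; in the conductor-like model of acetonitrile the calculation finds 31.1 kcal/mol; the gap, 1.0 kcal/mol, lies inside the margin; had nothing been taken off, only 0.8 kcal/mol would lie between the two: this step is served better without the rule.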